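What has to be made, and what has to give, in `C=C[N:9]=[N+:1]=[N-:6].CCOC(=O)[CH:8]=[C:7](C)C>>C=C[N:9]1[N:1]=[N:6][C@@H:8](C(=O)OCC)[C:7]1(C)C`? Two bonds have to be made: N9-C7 forms and N6-C8 forms. Nothing breaks outright, yet N9-N1 drops to a single bond and C7-C8 drops to a single bond. On the azide side, N9 carries the vinyl group and N6 is the end atom. On the alkene side, C8 carries the ester group and C7 carries two methyl groups. The drawn product holds a ring of five atoms: N9, N1, N6, C8 and C7.

As drawn, from left to right, this step is a 1,3-dipolar cycloaddition of an azide to an alkene.

What has to be known before any barrier is quoted? The level at which the structures were found, to start with. The saddle point and the minima on both sides were optimised at B3LYP-D3(BJ)/def2-SVP in gas phase, and at that saddle point the reacting atoms form a ring of five atoms. Every other level named here is a single point on those geometries. How far, then, does the number differ from level to level? What does each swap of basis set do, and what does a swap of functional do?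

A number needs its terms: energies are given in electronic energy at B3LYP-D3(BJ)/def2-SVP in the gas phase and a barrier is counted from the separated molecules, unless something else is named.

Take a swap of basis set alone. For this saddle point, with B3LYP-D3(BJ)/def2-SVP as the reference, B3LYP-D3(BJ)/6-31G(d)//B3LYP-D3(BJ)/def2-SVP moves the barrier, counted from the separated molecules, by no more than 0.6 kcal/mol, in electronic energy in the gas phase: the two values count as about the same. A second swap of basis set comes next. Here, with B3LYP-D3(BJ)/def2-SVP as the reference, B3LYP-D3(BJ)/def2-TZVP//B3LYP-D3(BJ)/def2-SVP gives a barrier, counted from the separated molecules, that is 4.4 kcal/mol higher, in electronic energy in the gas phase. Now the basis set stays and the functional is swapped. In this case, with B3LYP-D3(BJ)/def2-SVP as the reference, PBE0-D3(BJ)/def2-SVP//B3LYP-D3(BJ)/def2-SVP moves the barrier, counted from the separated molecules, by no more than 0.1 kcal/mol, in electronic energy in the gas phase: the two values count as about the same. One level remains, and it differs in both functional and basis set. For that one, with B3LYP-D3(BJ)/def2-SVP as the reference, ωB97X-D/def2-TZVP//B3LYP-D3(BJ)/def2-SVP gives a barrier, counted from the separated molecules, that is 8.7 kcal/mol higher, in electronic energy in the gas phase.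

Those are shifts; what are the barriers themselves? In the calculation, on the geometries optimised at B3LYP-D3(BJ)/def2-SVP, the saddle point's and those of the minima on both sides, the barrier in electronic energy above the separated molecules in the gas phase comes to 13.2 kcal/mol at B3LYP-D3(BJ)/def2-SVP, 12.6 kcal/mol at B3LYP-D3(BJ)/6-31G(d), 17.6 kcal/mol at B3LYP-D3(BJ)/def2-TZVP, 13.3 kcal/mol at PBE0-D3(BJ)/def2-SVP and 21.9 kcal/mol at ωB97X-D/def2-TZVP.

And what of the two sides of the reaction, the separate reactants and the product? Each level has its own number for that as well. The geometry's own level carries a reaction energy of -22.0 kcal/mol between the separate, relaxed molecules of the two sides, in electronic energy at B3LYP-D3(BJ)/def2-SVP in the gas phase. The first swap of basis set brings a reaction energy of -22.8 kcal/mol between the separate, relaxed molecules of the two sides, in electronic energy at B3LYP-D3(BJ)/6-31G(d)//B3LYP-D3(BJ)/def2-SVP in the gas phase. The second swap of basis set brings a reaction energy of -15.5 kcal/mol between the separate, relaxed molecules of the two sides, in electronic energy at B3LYP-D3(BJ)/def2-TZVP//B3LYP-D3(BJ)/def2-SVP in the gas phase. The swap of functional brings a reaction energy of -29.3 kcal/mol between the separate, relaxed molecules of the two sides, in electronic energy at PBE0-D3(BJ)/def2-SVP//B3LYP-D3(BJ)/def2-SVP in the gas phase. The level that differs in both functional and basis set brings a reaction energy of -23.1 kcal/mol between the separate, relaxed molecules of the two sides, in electronic energy at ωB97X-D/def2-TZVP//B3LYP-D3(BJ)/def2-SVP in the gas phase.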